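Which bonds have to be made and broken in `O=[C:3]=[CH:9]Cl.C1C[CH:5]=[CH:8]O1>>O=[C:3]1[C@H:9](Cl)[C@H:5]2CCO[C@@H:8]12`, and how high is the barrier of this step?

As drawn, from left to right, this step is a [2+2] cycloaddition of a ketene with an alkene to a cyclobutanone.

The two bonds to be made are C9-C5 and C3-C8. No bond breaks as drawn: C9-C3 drops to a single bond, and C8-C5 drops to a single bond. These four bonds lie among four carbon atoms, two from each molecule.

The ketene is chloroketene. Its C3 is the central carbon of the cumulated unit, with one double bond to oxygen and one to C9, and it bears no hydrogen. The carbon-oxygen double bond at C3 stands unchanged on both sides of the arrow. C9 is the end carbon of the ketene and bears one chlorine and one hydrogen.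

The alkene is a five-membered ring of four carbons and one oxygen, with its double bond between C8 and C5. C8 is bonded to the ring oxygen and bears one hydrogen. C5 bears one hydrogen and is bonded to a methylene group, and two methylene groups in a row link C5 to the ring oxygen.

The drawn pairing joins C3, which carries the ketene oxygen, to C8, which carries the ring oxygen. It joins C9, which carries chlorine, to C5, which carries the methylene group.

New in the product is a four-membered ring of C3, C9, C5 and C8, fused to the five-membered ring along C8-C5. C3 is now a ketone carbon with three neighbours. C9 bears chlorine and one hydrogen, C5 and C8 bear one hydrogen each, and all three are drawn as stereocentres with a defined configuration. Two molecules have become one, and every atom of both is still present.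

Counted from the separated molecules; in this class two molecules meet at the saddle point; all at B3LYP-D3(BJ)/def2-SVP, geometries and harmonic frequencies too, as ideal gases at 298.15 K and 1 atm each.

A Gibbs free energy of activation adds to the electronic barrier the changes in zero-point energy, thermal enthalpy and, times minus the temperature, entropy.

16.4 kcal/mol in electronic energy, 30.7 kcal/mol in free energy: a correction of +14.3 kcal/mol.

The entropy term alone comes to +13.8 kcal/mol: at the saddle point two molecules move as one unit, and free motion has turned into vibration.

Four in five of 86 counted reactions of the class show a correction from +12.9 kcal/mol to +14.9 kcal/mol, median +14.1 kcal/mol; here it lies inside that range.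

For a further reaction of the class: its electronic barrier plus 14.1 kcal/mol, margin 1.2 kcal/mol: enough in at least four of five counted reactions.

Here: 16.4 kcal/mol plus 14.1 kcal/mol makes 30.5 kcal/mol, against 30.7 kcal/mol computed: 0.2 kcal/mol apart, inside the margin.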